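`C[Se@@:5](=[O:7])[CH2:9]/[CH:8]=[CH:3]/c1ccccn1`

Five atoms form the ring in which the bonds change: Se5, O7, C3, C8 and C9. The step as drawn is `C[Se@@:5](=[O:7])[CH2:9]/[CH:8]=[CH:3]/c1ccccn1>>C[Se:5][O:7][C@@H:3](c1ccccn1)[CH:8]=[CH2:9]`. As drawn, from left to right, this step is a [2,3]-sigmatropic rearrangement of an allylic sulfoxide or selenoxide (the Mislow-Evans type).

On the left, Se5 carries a methyl group, O7 and the methylene carbon C9. C9 is joined to C8, C8 is double-bonded to C3, and C3 bears a pyridine ring at the carbon next to the ring nitrogen. On the right, O7 is bonded to both Se5 and C3, and the double bond lies between C8 and C9. The drawing marks a stereocentre at Se5 on the left and at C3 on the right. Setting the two sides against each other, C3-O7 forms and C9-Se5 breaks. C8-C9 rises to a double bond, C3-C8 drops to a single bond, and Se5-O7 drops to a single bond. The methyl group stays on Se5 and the pyridine ring stays on C3 throughout.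

What I want to know before planning around a step like this is plain: how high the climb is, and where on the way its top lies. From here on, energies are given in electronic energy at B3LYP-D3(BJ)/def2-SVP in the gas phase, unless something else is named, and a barrier is counted from the minimum at the reactant end of the path. Also, by bond order is meant the Wiberg bond order in the IAO basis, by charge the IAO charge.

The bonds to watch are C3-O7 and C9-Se5. In the calculation, at 1% of the stretch of the path in which the bonds change the electronic energy at B3LYP-D3(BJ)/def2-SVP in the gas phase is 2.9 kcal/mol above the minimum at the reactant end of the path, with C3-O7 at 2.68 Å (bond order 0.07), C9-Se5 at 2.11 Å (0.71).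

Where does the transition state lie? On the computed path, the transition state comes at 53% of the stretch of the path in which the bonds change. How far have the bonds come there? Judged by how far the bond changes have come at the transition state, 44% on average (under 40% early, over 60% late), the transition state is central; the per cent of the stretch says where it lies on the way, which is another measure. Along the path the bonds change in one stage.

How high is the transition state? The calculation gives a barrier of 8.4 kcal/mol in electronic energy above the minimum at the reactant end of the path at B3LYP-D3(BJ)/def2-SVP in the gas phase. Beside it stands a barrier of 16.9 kcal/mol in electronic energy above the minimum at the reactant end of the path at ωB97M-V/def2-TZVP//B3LYP-D3(BJ)/def2-SVP in the gas phase.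

The bonds to look at again are C3-O7 and C9-Se5 on the product side of the transition state. As computed, at 76% of the stretch of the path in which the bonds change the electronic energy at B3LYP-D3(BJ)/def2-SVP in the gas phase is 3.7 kcal/mol above the minimum at the reactant end of the path, with C3-O7 at 1.72 Å (bond order 0.69), C9-Se5 at 2.82 Å (0.13). At 76% of that stretch the path is not yet at its end: the energy there lies 15.8 kcal/mol above the minimum at the product end of the path. The step has a reaction energy in electronic energy between the minima at the two ends of the path at B3LYP-D3(BJ)/def2-SVP in the gas phase that comes to -12.1 kcal/mol.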